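How high is the barrier for `COC(=O)[CH-:6][N+:4](=O)[O-].N#C/[CH:2]=[CH:1]\C#N>>COC(=O)[C@H:6]([N+:4](=O)[O-])[C@@H:2](C#N)[CH:1]=C=[N-]`, and what does its transition state look like?

The forecaster reasoned that the anion at C6 should be soft and weakly basic with a nitro group and an ester group on it. It reasoned that the two cyano groups should make the alkene carbon very electrophilic. The forecaster pictured charge simply passing from one delocalized system to another in a polar medium, and it expected that to keep the barrier down. It also expected a cost from the substituents at C6 and from the delocalization that the anion would give up on bonding. The forecaster concluded with one figure for the barrier from those opposing pulls.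

For the geometry, the forecaster reasoned that the reaction should be near thermoneutral or somewhat exergonic with the product anion delocalized over a cyano group. It concluded that the transition state should be central. The forecaster expected C6-C2 there to be appreciably longer than the final single bond, at a length placing the structure roughly midway.

Keep that forecast in mind as we go through the rest one small question at a time, beginning with the drawing.

The step drawn here, read from left to right, is a conjugate addition to an unsaturated nitrile.

Partner A is `COC(=O)[CH-:6][N+:4](=O)[O-]`, which bears N4 and C6, and partner B is `N#C/[CH:2]=[CH:1]\C#N`, which bears C1 and C2.

Look at the drawing with me. In partner A, C6 holds the ester group, the nitro group through N4, and one hydrogen. In partner B, C2 and C1 are joined by a double bond, and each of them carries a cyano group and a hydrogen. Only one new bond is drawn, C6-C2. In the drawn product, C2-C1 drops to a single bond. C1 then has a double bond to the carbon of its cyano group, and that group's carbon-nitrogen triple bond drops to a double bond. The negative charge is drawn on C6 on the left and on that group's nitrogen on the right.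

Before we talk about any height, one convention has to be clear: unless something else is named, an energy here is an electronic energy at ωB97M-V/def2-TZVP on geometries from B3LYP-D3(BJ)/ma-def2-SVP (with p functions on hydrogen) in a conductor-like polarizable continuum model of dimethyl sulfoxide, and a barrier is counted from the separated molecules; the geometries were optimised in that medium too.

Let us begin with the frontier orbitals of each molecule. Partner A has the HOMO of partner A at -6.1 eV at B3LYP-D3(BJ)/ma-def2-SVP (with p functions on hydrogen) and the LUMO of partner A at -1.4 eV at B3LYP-D3(BJ)/ma-def2-SVP (with p functions on hydrogen). Partner B has the HOMO of partner B at -8.5 eV at B3LYP-D3(BJ)/ma-def2-SVP (with p functions on hydrogen) and the LUMO of partner B at -3.1 eV at B3LYP-D3(BJ)/ma-def2-SVP (with p functions on hydrogen). Now pair them crosswise. The gap from the HOMO of partner B to the LUMO of partner A at B3LYP-D3(BJ)/ma-def2-SVP (with p functions on hydrogen), 7.1 eV, is larger than the gap from the HOMO of partner A to the LUMO of partner B at B3LYP-D3(BJ)/ma-def2-SVP (with p functions on hydrogen), 3.0 eV.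

Next, walk along the forming bond. The optimised saddle point has a C6-C2 distance of 1.89 Å at the transition state. The forecast of 2.15 Å for C6-C2 was 0.26 Å too long. Follow the path onward and you reach a C6-C2 distance of 1.62 Å at the product end of the path.

To say how far each bond has travelled we need a measure, and the bond orders are of Wiberg's kind, in the IAO basis, at B3LYP-D3(BJ)/ma-def2-SVP (with p functions on hydrogen). The saddle point carries a C6-C2 bond order of 0.56 at the transition state, a C2-C1 bond order of 1.27 and a C6-N4 bond order of 1.04. C6-C2 has made 65% of its change in bond order.

So what kind of saddle point is this? The blind forecast that the transition state would be central does not hold: this is a late transition state.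

What does it cost to bring the two molecules into that shape? Take each one alone, bend it to its saddle-point geometry, and then let the two interact. The 8.9 kcal/mol of electronic energy to distort partner A, the 16.2 kcal/mol of electronic energy to distort partner B and the electronic interaction energy of -18.4 kcal/mol between them add up to the barrier of 6.7 kcal/mol in electronic energy above the separated molecules at B3LYP-D3(BJ)/ma-def2-SVP (with p functions on hydrogen) in a conductor-like polarizable continuum model of dimethyl sulfoxide.

You will also want to know what the surrounding medium does, so compare the climb with and without it. Going from the gas phase to a conductor-like polarizable continuum model of dimethyl sulfoxide at B3LYP-D3(BJ)/ma-def2-SVP (with p functions on hydrogen), both on the geometries optimised in a conductor-like polarizable continuum model of dimethyl sulfoxide, in electronic energy, raises the barrier, counted from the separated molecules, by 15.5 kcal/mol. A second medium allows the same comparison: going from the gas phase to a conductor-like polarizable continuum model of dichloromethane at B3LYP-D3(BJ)/ma-def2-SVP (with p functions on hydrogen), both on the geometries optimised in a conductor-like polarizable continuum model of dimethyl sulfoxide, in electronic energy, raises the barrier, counted from the separated molecules, by 13.9 kcal/mol. And for a third medium, going from the gas phase to a conductor-like polarizable continuum model of water at B3LYP-D3(BJ)/ma-def2-SVP (with p functions on hydrogen), both on the geometries optimised in a conductor-like polarizable continuum model of dimethyl sulfoxide, in electronic energy, raises the barrier, counted from the separated molecules, by 15.7 kcal/mol.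

Then come the two ends of the step. Between them stands a reaction energy of -1.6 kcal/mol in electronic energy between the separate, relaxed molecules of the two sides at ωB97M-V/def2-TZVP//B3LYP-D3(BJ)/ma-def2-SVP (with p functions on hydrogen) in a conductor-like polarizable continuum model of dimethyl sulfoxide.

Now back to your question, the height of the climb. Several methods can be laid side by side here. The barrier in electronic energy above the separated molecules in a conductor-like polarizable continuum model of dimethyl sulfoxide, always with the saddle point and the minima on both sides as optimised at B3LYP-D3(BJ)/ma-def2-SVP (with p functions on hydrogen), comes to 6.7 kcal/mol at B3LYP-D3(BJ)/ma-def2-SVP (with p functions on hydrogen), 7.6 kcal/mol at B3LYP-D3(BJ)/def2-TZVP, 7.6 kcal/mol at M06-2X/def2-TZVP, 3.5 kcal/mol at PBE0-D3(BJ)/def2-TZVP and 6.9 kcal/mol at ωB97M-V/def2-TZVP. The blind forecast of 14.0 kcal/mol for the barrier in electronic energy above the separated molecules at ωB97M-V/def2-TZVP//B3LYP-D3(BJ)/ma-def2-SVP (with p functions on hydrogen) in a conductor-like polarizable continuum model of dimethyl sulfoxide was 7.1 kcal/mol too high.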